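Problem. Take the reaction `CC(=O)[C:4](N)=[O:9].O[CH2:7][CH2:3][OH:2]>>CC(=O)[C:4](N)([OH:9])[CH2:7]O.[O:2]=[CH2:3]`. How high is the barrier, and what is the reaction energy? Both are wanted in the following convention. The RGD1 data set reports no path followed from this saddle point at a DFT level; it assigned the saddle point to this reaction with a trained classifier. The saddle point and the energies are the set's: electronic energies at B3LYP-D3/TZVP in the gas phase, each side as the set optimised it, each molecule on its own. Ours, at B3LYP-D3(BJ)/def2-SVP on the set's geometries, are the bond orders (Wiberg, IAO basis) and the IAO charges.

Solution. What has to be known at the start is which bonds change, and the drawn structures say it. C7-C4 forms and H2-O9 forms. C7-C3 breaks and O2-H2 breaks. The reacting atoms C4, O9, H2, O2, C3 and C7 make a ring of six atoms at the transition state. The products are `CC(=O)C(N)(O)CO` and `C=O`.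

What would one say about the height from the structures alone? The forecaster reasoned that C7 is a saturated carbon that must swap one sigma bond for another with no pi bond of the diol to help. It reasoned that the hydroxyl group on C7 and the neighbouring ketone at C4 would ease this somewhat. The barrier was therefore expected to be very high. The forecaster thought that a saturated carbon handed between two centres could bind neither tightly. It expected a strongly stretched C7-C3 and a C7-C4 of like length or slightly shorter.

How high is the climb, then? The computed saddle point stands at a 62.7 kcal/mol barrier above the separate reactants. On that height: the blind forecast of 70.0 kcal/mol for the barrier lies 7.3 kcal/mol over the calculated value.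

What does the product side cost? The two sides differ by a reaction energy that comes to 20.1 kcal/mol. The way back then has a 42.5 kcal/mol reverse barrier above the separate products.

How far apart are the carbons at the saddle point? The optimised structure has C7-C4 measuring 2.44 Å at the transition state and C7-C3 measuring 2.43 Å. For the new carbon-carbon bond, the forecast of 2.05 Å for C7-C4 is 0.39 Å shorter than the calculated value. The forecast of 2.15 Å for C7-C3 is 0.28 Å shorter than the calculated value.

What do the bond orders say of the hydrogen and of C7? In the calculation H2-O9 has made 77% of its change in bond order, and C7-C4 has made 28% of its change in bond order.

The answer: a barrier of 62.7 kcal/mol above the separate reactants at B3LYP-D3/TZVP; a reaction energy of 20.1 kcal/mol at B3LYP-D3/TZVP. A second calculation, at the more reliable ωB97M-V/def2-TZVP//B3LYP-D3(BJ)/def2-SVP and with each molecule at its lowest located minimum, gives this step a forward barrier of 75.4 kcal/mol.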